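`C[C:3]1=[CH:5][C@H:6](C)[S:1](=O)(=O)[CH2:2]1>>C[C:3](/[CH:5]=[CH:6]\C)=[CH2:2].O=[S:1]=O`

`C[C@H:6]1[CH:5]=[C:3](F)[CH2:2][S:1]1(=O)=O>>C/[CH:6]=[CH:5]\[C:3](F)=[CH2:2].O=[S:1]=O`

The pair shown is made of two reactions of a single class: from left to right as drawn, a cheletropic loss of sulfur dioxide from a 3-sulfolene to a diene each time.

One group differs: the methyl member carries a methyl group on C3 where the fluoro member carries a fluorine atom. On the left-hand side of each reaction stands one molecule, a five-membered ring of S1, C2, C3, C5 and C6. On the right-hand side stand two molecules: sulfur dioxide, which holds S1, and an open-chain diene, which holds C2, C3, C5 and C6. The same bonds change in both members. C6-S1 and C2-S1 break, and this opens the ring. C3-C2 rises to a double bond, C6-C5 rises to a double bond, and C5-C3 drops to a single bond. The changed group stands on C3 on both sides of each reaction: on an atom whose bonds change, and next to C2, which loses its bond to S1.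

Right-hand side less left-hand side, taken between the separate, relaxed molecules of the two sides: that is either member's reaction energy; the level B3LYP-D3(BJ)/def2-SVP and the gas phase are common to the four reaction energies; reaction energies are ranked with their signs, the more negative being the lower, and not ranked at 1.0 kcal/mol or less apart; the same structures, optimised at B3LYP-D3(BJ)/def2-SVP, are used for both kinds of energy, and the harmonic frequencies come from that level; in the free energies the temperature is 298.15 K and each molecule is an ideal gas at 1 atm; where one molecule becomes two, vibration is traded for the free motion of a further molecule, and the entropy so gained puts the reaction energy in free energy below the electronic one.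

The reaction energies in electronic energy are 13.0 kcal/mol (the methyl member) and 5.5 kcal/mol (the fluoro member), so that the fluoro member lies 7.5 kcal/mol lower.

In free energy the methyl member shows a reaction energy of -3.4 kcal/mol, the fluoro member one of -11.5 kcal/mol, so that the fluoro member lies 8.1 kcal/mol lower.

On paper, the fluoro member's reaction forwards and the methyl member's backwards add up to an exchange, whose energy is the fluoro member's reaction energy less the methyl member's.

The step from electronic energy to free energy changes the reaction energy of the methyl member by -16.4 kcal/mol and that of the fluoro member by -17.0 kcal/mol; that takes the difference from -7.5 kcal/mol to -8.1 kcal/mol: a change of 0.6 kcal/mol.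

The count for this class covers 365 pairs built from 285 reactions: a pair's difference changes by a median of 0.4 kcal/mol, against 16.4 kcal/mol for a reaction energy alone, both as sizes; in eight pairs out of ten the change is 0.8 kcal/mol or less; 269 pairs can be ranked in electronic energy, and in free energy the ranking is unchanged in 248, reversed in none and lost, as too close, in 21; that count includes this pair.

For one more pair from the class, take the difference as it stands in electronic energy and use that value in free energy: eight pairs out of ten stay within 0.8 kcal/mol; of the 269 ranked pairs the ranking survives in 248; single reaction energies are shifted at least twice as much, 16.4 kcal/mol against 0.4 kcal/mol in the median; the counts compare one setting with the other and give no verdict on the harmonic treatment.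

This pair's own difference changes by 0.6 kcal/mol between the two settings, within the rule's 0.8 kcal/mol; the fluoro member stays the lower member, in electronic energy and in free energy.

How often such an estimate holds was counted on some computed cases of the class; for further cases it may hold less often.

B3LYP-D3(BJ)/def2-SVP puts the electronic reaction energies too low: on the same geometries ωB97M-V/def2-TZVP gives +22.3 kcal/mol for the methyl member and +15.7 kcal/mol for the fluoro member. In free energy that makes +5.9 kcal/mol for the methyl member, which is uphill, not downhill.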